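In `Brc1ccc(-[c:9]2[n:1][n:7][cH:2][n:11][n:6]2)cc1.[CH:5]#[CH:10]>>Brc1ccc([C@@:9]23[N:1]=[N:7][C@@H:2]([N:11]=[N:6]2)[CH:10]=[CH:5]3)cc1`, two bonds have to form, C9-C5 and C2-C10, and no bond breaks outright. C9 carries the bromophenyl group and C2 carries a hydrogen atom; these two ring carbons of `Brc1ccc(-[c:9]2[n:1][n:7][cH:2][n:11][n:6]2)cc1` are separated on each side by two nitrogen atoms, and each carbon of `[CH:5]#[CH:10]` has to bond to one of them. The ring bonds change as well: C9-N1, C9-N6, N7-C2 and N11-C2 drop to single bonds, and N1-N7 and N6-N11 rise to double bonds. C5-C10 goes from a triple bond to a double bond. In `Brc1ccc([C@:9]23[CH:5]=[CH:10][C@H:2]([N:11]=[N:6]2)[N:7]=[N:1]3)cc1`, C9 and C2 are joined by three bridges of two atoms each, N1-N7, N6-N11 and C5-C10, and each bridge is drawn with a double bond. The step drawn here, read from left to right, is a Diels-Alder reaction of an azine with an alkyne.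

How high is the barrier of this step? From which starting point is it counted, how far does the number move when the level changes, and where does the step lead? Unless the sentence names something else, read every energy as electronic energy at ωB97M-V/def2-TZVP on geometries from B3LYP-D3(BJ)/def2-SVP in the gas phase and every barrier as measured from the separated molecules. The calculation finds a barrier that comes to 17.4 kcal/mol above the separated molecules, in electronic energy at ωB97M-V/def2-TZVP//B3LYP-D3(BJ)/def2-SVP in the gas phase. Two partners offer a second starting point, the complex that they form. From that complex, the same saddle point carries a barrier that comes to 21.0 kcal/mol above the complex of the two partners, in electronic energy at ωB97M-V/def2-TZVP//B3LYP-D3(BJ)/def2-SVP in the gas phase. The two starting points can also be compared at the level used for the geometries. Counted from the complex of the two partners the barrier in electronic energy at B3LYP-D3(BJ)/def2-SVP in the gas phase is 4.7 kcal/mol higher than counted from the separated molecules. The depth of the complex is no sharp number here: in a double-zeta basis close partners borrow each other's basis functions, and that lowers both the complex and the transition state by a few kcal/mol against the separated molecules.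

The third question concerns the level. Five levels can be laid over the same structures. On the geometries optimised at B3LYP-D3(BJ)/def2-SVP, the saddle point's and those of the minima on both sides, the barrier in electronic energy above the separated molecules in the gas phase comes to 14.4 kcal/mol at B3LYP-D3(BJ)/def2-SVP, 16.4 kcal/mol at B3LYP-D3(BJ)/def2-TZVP, 14.2 kcal/mol at M06-2X/6-31G(d), 19.5 kcal/mol at ωB97X-D/def2-TZVP and 17.4 kcal/mol at ωB97M-V/def2-TZVP. First, in electronic energy in the gas phase, the change from B3LYP-D3(BJ)/def2-SVP to B3LYP-D3(BJ)/def2-TZVP//B3LYP-D3(BJ)/def2-SVP raises the barrier, counted from the separated molecules, by 2.0 kcal/mol. Next, in electronic energy in the gas phase, the change from B3LYP-D3(BJ)/def2-SVP to M06-2X/6-31G(d)//B3LYP-D3(BJ)/def2-SVP moves the barrier, counted from the separated molecules, by 0.2 kcal/mol: the two values count as about the same. Finally, in electronic energy in the gas phase, the change from B3LYP-D3(BJ)/def2-SVP to ωB97X-D/def2-TZVP//B3LYP-D3(BJ)/def2-SVP raises the barrier, counted from the separated molecules, by 5.1 kcal/mol.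

Where the step leads is a matter of the two minima at its ends. The path closes with a reaction energy that comes to -34.4 kcal/mol between the minima at the two ends of the path, in electronic energy at ωB97M-V/def2-TZVP//B3LYP-D3(BJ)/def2-SVP in the gas phase. The geometry level has a reaction energy that comes to -32.2 kcal/mol between the minima at the two ends of the path, in electronic energy at B3LYP-D3(BJ)/def2-SVP in the gas phase.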